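`CC(=O)/[CH:4]=[N+:6](\C)[CH2-:7].CN(C)[CH:8]=[CH2:3]`

Two bonds have to be made, C4-C3 and C7-C8, and none has to be broken outright, in `CC(=O)/[CH:4]=[N+:6](\C)[CH2-:7].CN(C)[CH:8]=[CH2:3]>>CC(=O)[C@H:4]1[N:6](C)[CH2:7][C@H:8](N(C)C)[CH2:3]1`. As drawn, from left to right, this step is a 1,3-dipolar cycloaddition of an azomethine ylide to an alkene.

The azomethine ylide is the three-atom chain C4, N6, C7. C4 carries one hydrogen and an acetyl group, attached through its carbonyl carbon. N6 carries a methyl group and the formal positive charge, and it is drawn double-bonded to C4. C7 is a methylene end with the formal negative charge. The alkene is a two-carbon unit: C8 carries one hydrogen and the dimethylamino group, and C3 is a bare methylene end. The pairing to keep straight: C3, the methylene end of the alkene, joins the acetyl-bearing C4, while the amino-bearing C8 joins the methylene end C7. C3-C8 drops to a single bond. The product has a new five-membered ring through C4, N6, C7, C8 and C3; N6 in it is a neutral amine nitrogen with three single bonds, and C4 and C8 are stereocentres.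

On geometries from B3LYP-D3(BJ)/def2-SVP throughout: electronic energies in the gas phase, with barriers from the separated molecules. The barrier of this step: 17.0 kcal/mol at B3LYP/def2-SVP; 7.3 kcal/mol at B3LYP-D3(BJ)/def2-SVP; the move, -9.7 kcal/mol. In its class the 170 steps computed alike have a median move of -9.2 kcal/mol; eight of ten are found in the span from -10.6 kcal/mol to -7.5 kcal/mol: this step lies inside that span. For a next step computed alike expect the barrier at B3LYP-D3(BJ)/def2-SVP within 1.7 kcal/mol of its barrier at B3LYP/def2-SVP plus the class's median: in the class itself that held for eight of ten or more of the steps. If nothing is added, this step's barrier at B3LYP/def2-SVP is 9.7 kcal/mol off the one at B3LYP-D3(BJ)/def2-SVP; adding the median gives 7.8 kcal/mol and leaves 0.5 kcal/mol: within the allowance. This step is one of the 170 steps counted.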